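The step `c1cc(-[c:5]2nc[cH:9][n:2][n:4]2)ccn1.c1coc([C:7]#[CH:6])n1>>c1cc(-[c:5]2nc[cH:9][c:7](-c3ncco3)[cH:6]2)ccn1.[N:2]#[N:4]` requires two new bonds, C5-C6 and C9-C7, and the breaking of two old ones, C5-N4 and N2-C9. Partner A is `c1cc(-[c:5]2nc[cH:9][n:2][n:4]2)ccn1`, which bears N2, N4, C5 and C9, and partner B is `[CH:6]#[C:7]c1ncco1`, which bears C6 and C7. Partner A has a six-membered ring holding three nitrogen atoms. C5 in that ring bears a pyridine ring, whereas C9 bears hydrogen. In partner B, C7 bears an oxazole ring and C6 bears hydrogen. N2 and N4 are bonded to each other, and the drawn products show them leaving as dinitrogen, while the remaining atoms of the two partners close a new pyridine ring carrying both substituents.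

Several matters are open. Do C5-C6 and C9-C7 grow in concert, or does one run ahead of the other? How far have C5-N4 and N2-C9 gone when the saddle point is reached? Which partner gives electrons to the other? And how high is the climb?

As drawn, from left to right, this step is a Diels-Alder reaction of a triazine or pyridazine with an alkyne in which dinitrogen leaves in the same kinetic step. From the saddle point the path followed at this level leads down to the aromatic ring and dinitrogen and passes the bicyclic adduct's geometry without stopping at a minimum.

Take the saddle point. The optimised structure there has 2.20 Å for C5-C6 and 2.12 Å for C9-C7 and 1.39 Å for C5-N4 and 1.38 Å for N2-C9 at the transition state. Partner A has a C5-N4 distance of 1.34 Å at the reactant end of the path and an N2-C9 distance of 1.33 Å. The bond orders are of Wiberg's kind, in the IAO basis and the charges are IAO charges, at B3LYP-D3(BJ)/def2-SVP. How far has each bond come? C5-C6 has made 23% of its change in bond order at the transition state, and C9-C7 has made 27% of its change in bond order. For the ring bonds, C5-N4 has made 16% of its change in bond order, and N2-C9 has made 17% of its change in bond order. Inside each partner, one further bond deserves a look, and the saddle point has an N4-N2 bond order of 1.64 and a C6-C7 bond order of 2.36.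

As for the sequence, along the path C9-C7 and C5-C6 change together. Set against the ring bonds, along the path C5-C6 changes before C5-N4, and along the path N2-C9 lags behind C9-C7. The four forming and breaking bonds have made 21% of their change in bond order on average at the transition state, and this is an early transition state. The path runs in two stages through a single transition state, with no minimum between them.

On the question of electrons, the frontier orbitals of the separate molecules offer one comparison: the gap from the HOMO of partner A to the LUMO of partner B at B3LYP-D3(BJ)/def2-SVP, 5.4 eV, is larger than the gap from the HOMO of partner B to the LUMO of partner A at B3LYP-D3(BJ)/def2-SVP, 4.3 eV. The saddle point itself carries a net charge of -0.01 e on partner A at the transition state and a net charge of 0.01 e on partner B at the transition state.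

Now the energies. The level here is ωB97M-V/def2-TZVP//B3LYP-D3(BJ)/def2-SVP in the gas phase and the kind of energy electronic energy, save where another is named; a barrier is measured from the separated molecules. For the climb to the saddle point, the calculation gives a barrier in electronic energy above the separated molecules at ωB97M-V/def2-TZVP//B3LYP-D3(BJ)/def2-SVP in the gas phase that comes to 20.3 kcal/mol. The step ends with a reaction energy of -105.6 kcal/mol in electronic energy between the separate, relaxed molecules of the two sides at ωB97M-V/def2-TZVP//B3LYP-D3(BJ)/def2-SVP in the gas phase.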